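How high is the barrier of this step, when I keep meeting several numbers for one saddle point?

The bonds to make and break can be read off the reaction, `c12[n:1]cc(cc1c(c(CCCC)c(=O)n2-c1ccccc1)O)O.[CH3:8][Cl:6]>>c1(cc2c(c(CCCC)c(=O)n(-c3ccccc3)c2[n+:1]([CH3:8])c1)O)O.[Cl-:6]`: N1-C8 forms and C8-Cl6 breaks. In the substrate, N1 is a ring nitrogen with two ring neighbours and no substituent, and C8 is the carbon of the chloromethane. The substrate is built of two fused six-membered rings, with a butyl chain and two hydroxy groups on them and a phenyl group on the other ring nitrogen. Both reactants are neutral as drawn; the products are a ring cation with the formal positive charge on N1, and a chloride ion.

The step is an SN2 attack on an alkyl halide by the ring nitrogen of a pyridine-type heteroarene.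

One saddle point can carry several correct numbers, and two questions lie open. How high does it stand, and does that height change with the kind of energy? And what is the height measured against?

To fix terms, energies are gas-phase electronic energy, measured from the isolated molecules, where nothing else is named. Both energies and geometries were computed with a neural network potential named OrbMol v2. With those terms the step has a 37.4 kcal/mol barrier above the separated molecules, in electronic energy. The path was traced from one initial conformer.

Next comes the kind of energy. Free energy (low modes treated after Grimme, at 298 K and 1 atm) in place of electronic energy lifts the barrier from the isolated molecules by 12.8 kcal/mol. The treatment of low modes after Grimme gives each vibration an entropy between that of a harmonic oscillator and that of a free rotor, the softer the vibration the closer to the rotor, while zero-point energy and enthalpy stay harmonic. The step then has a 50.2 kcal/mol barrier above the isolated molecules, in free energy.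

Now the zero of the count. Two partners offer two choices: the molecules apart, or the pair that they form. For the same saddle point the computation yields a 42.5 kcal/mol barrier above the complex of the two partners, in electronic energy. The electronic barrier is 5.1 kcal/mol higher from the complex of the two partners than from the separate molecules. The remaining figure for this saddle point is a 44.6 kcal/mol barrier above the complex of both partners, in free energy. The potential stands in for ωB97M-V in def2-TZVPD.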